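`C[C@@:9](c1cccc(Cl)c1)([CH2:1][CH:7]=[CH2:2])[CH:4]=[CH2:6]`

Start with what sits on the reacting carbons. C9 carries four groups: a methyl group, a chlorophenyl ring with the chlorine meta to the point of attachment, a vinyl group made of C4 and C6, and an allyl chain running through C1, C7 and C2. C2 and C6 are both bare methylene ends. The step as drawn is `C[C@@:9](c1cccc(Cl)c1)([CH2:1][CH:7]=[CH2:2])[CH:4]=[CH2:6]>>C/[C:9](c1cccc(Cl)c1)=[CH:4]/[CH2:6][CH2:2][CH:7]=[CH2:1]`. As drawn, from left to right, this step is a Cope rearrangement. The new bond C2-C6 forms and C1-C9 breaks. C2-C7 drops to a single bond, C7-C1 rises to a double bond, C4-C6 drops to a single bond and C9-C4 rises to a double bond. At the saddle point the reacting atoms form a ring of six atoms, in a chair.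

The forecaster reasoned that the four groups on C9 would weaken its bond to C1. The aryl ring should ease C9 as it turns trigonal, and the barrier should come out below that of an unsubstituted hexadiene. The forecaster also judged that a more substituted double bond conjugated with the ring would be a clear gain over the quaternary centre and an isolated vinyl group. The step should therefore run clearly downhill.

How high is the climb? Unless something else is named, barriers are counted from the reactant at its lowest located minimum and given in electronic energy, in the gas phase, at ωB97M-V/def2-TZVP//B3LYP-D3(BJ)/def2-SVP. The calculation finds a 38.1 kcal/mol barrier at ωB97M-V/def2-TZVP//B3LYP-D3(BJ)/def2-SVP in the gas phase, in electronic energy, above the reactant at its lowest located minimum. On the height of the climb, the blind forecast of 28.0 kcal/mol for the barrier in electronic energy above the reactant at its lowest located minimum at ωB97M-V/def2-TZVP//B3LYP-D3(BJ)/def2-SVP in the gas phase turned out 10.1 kcal/mol too low.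

The path begins at a minimum of its own. Seen from there, the same saddle point has a 35.6 kcal/mol barrier at ωB97M-V/def2-TZVP//B3LYP-D3(BJ)/def2-SVP in the gas phase, in electronic energy, above the minimum at the reactant end of the path.

Now the method. Level after level on the same structures (the saddle point and the minima on both sides, from B3LYP-D3(BJ)/def2-SVP), the barrier in electronic energy above the reactant at its lowest located minimum in the gas phase reads 30.6 kcal/mol at B3LYP-D3(BJ)/def2-SVP, 32.4 kcal/mol at B3LYP/6-31G(d), 35.3 kcal/mol at M06-2X/6-31G(d), 38.1 kcal/mol at ωB97X-D/6-311+G(d,p) and 38.1 kcal/mol at ωB97M-V/def2-TZVP. Starting from the level of the geometries, in electronic energy in the gas phase, the change from B3LYP-D3(BJ)/def2-SVP to B3LYP/6-31G(d)//B3LYP-D3(BJ)/def2-SVP raises the barrier, counted from the reactant at its lowest located minimum, by 1.8 kcal/mol. Next, in electronic energy in the gas phase, the change from B3LYP-D3(BJ)/def2-SVP to M06-2X/6-31G(d)//B3LYP-D3(BJ)/def2-SVP raises the barrier, counted from the reactant at its lowest located minimum, by 4.7 kcal/mol. The third comparison is this one: in electronic energy in the gas phase, the change from B3LYP-D3(BJ)/def2-SVP to ωB97X-D/6-311+G(d,p)//B3LYP-D3(BJ)/def2-SVP raises the barrier, counted from the reactant at its lowest located minimum, by 7.5 kcal/mol.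

Where does the step lead? The step closes with a reaction energy of -3.7 kcal/mol at ωB97M-V/def2-TZVP//B3LYP-D3(BJ)/def2-SVP in the gas phase, in electronic energy, between the reactant and the product, each at its lowest located minimum. As for the energy balance, the blind forecast of -12.0 kcal/mol for the reaction energy in electronic energy between the reactant and the product, each at its lowest located minimum at ωB97M-V/def2-TZVP//B3LYP-D3(BJ)/def2-SVP in the gas phase turned out 8.3 kcal/mol too low. The path shows a reaction energy of -6.3 kcal/mol at ωB97M-V/def2-TZVP//B3LYP-D3(BJ)/def2-SVP in the gas phase, in electronic energy, between the minima at the two ends of the path. It also shows a reaction energy of -8.3 kcal/mol at B3LYP-D3(BJ)/def2-SVP in the gas phase, in electronic energy, between the minima at the two ends of the path.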